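What can be read off the drawing before any number is asked for? The reactant `C/[N:6]=[CH:2]/[C:9](C)=[O:7]` is a chain of four reacting atoms. N6 carries a methyl group and is doubly bonded to C2, which bears only a hydrogen. C2 is singly bonded to C9, and C9 carries a second methyl group and the doubly bonded oxygen O7. The product `C[n:6]1[o:7][c:9](C)[cH:2]1` is a four-membered ring. To get there, N6-O7 forms. As drawn, C2-N6 drops to a single bond, C9-O7 drops to a single bond, and C9-C2 rises to a double bond. The reacting atoms form a ring of four atoms at the transition state.

What would one say from this alone? The forecaster reasoned that only one new sigma bond is made and that the rest is a shift of pi density, so it expected a path through a single transition state in one continuous stage. The forecaster judged the product to be costly, a small ring with a double bond inside it and a weak bond between two electronegative atoms whose lone pairs should repel each other. The forecaster thought the open chain to be a comfortable conjugated system, so the step should run against the energy. From that it expected a transition state lying toward the product side, and it guessed a barrier of corresponding height.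

Before the path can be followed, two conventions have to be known. For the energies: unless something else is named, an energy here is an electronic energy at B3LYP-D3(BJ)/def2-SVP in the gas phase, and a barrier is counted from the minimum at the reactant end of the path. For the bonds: bond orders are Wiberg bond orders in the IAO basis and charges are IAO charges.

Where do the two chain ends stand at the start of the stretch, and what has been paid by then? In the calculation, 2% into the stretch of the path in which the bonds change, the electronic energy at B3LYP-D3(BJ)/def2-SVP in the gas phase stands at 50.6 kcal/mol above the minimum at the reactant end of the path; N6-O7 is 2.13 Å long (bond order 0.10).

The next thing to know is the top of the path. The computed profile has a barrier of 73.2 kcal/mol in electronic energy above the minimum at the reactant end of the path at B3LYP-D3(BJ)/def2-SVP in the gas phase. Does a second functional on the same geometry put it elsewhere? That check returns a barrier of 74.0 kcal/mol in electronic energy above the minimum at the reactant end of the path at ωB97M-V/def2-TZVP//B3LYP-D3(BJ)/def2-SVP in the gas phase. On the height, then: the blind forecast of 44.0 kcal/mol for the barrier in electronic energy above the minimum at the reactant end of the path at B3LYP-D3(BJ)/def2-SVP in the gas phase lies 29.2 kcal/mol under the calculated value.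

Where along the bond changes does this top sit? As to its position, the blind forecast that the transition state would be late holds: judged by how far the bond changes have come, the transition state is late.

Is there any pause between the closing of the ring and the shifting of the other three bonds? The forecast that the path would run in one stage holds: along the path the bonds change in one stage.

What remains to be asked is what the nitrogen-oxygen contact looks like at the product end of the stretch, and what energy the molecule has there. By the computed path, 96% into the stretch of the path in which the bonds change, the electronic energy at B3LYP-D3(BJ)/def2-SVP in the gas phase stands at 63.6 kcal/mol above the minimum at the reactant end of the path; N6-O7 is 1.62 Å long (bond order 0.89).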